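The bonds I have to make stand in this reaction: `N#C[C:3]#[N+:9][O-:7].C[CH:2]=[S:4]>>C[C@@H:2]1[O:7][N:9]=[C:3](C#N)[S:4]1`. C3-S4 forms. O7-C2 forms. That makes two new bonds, and both belong to the same ring. Nothing has to break outright. S4-C2 drops to a single bond. C3-N9 goes from a triple bond to a double bond as drawn. The plus charge on N9 and the minus charge on O7 are gone in the drawn product, `C[C@@H:2]1[O:7][N:9]=[C:3](C#N)[S:4]1`. I walk round its ring: C2, O7, N9, C3, S4, and back to C2. At the transition state the reacting atoms form a ring of five atoms.

Now I look at what stays and what varies. One molecule is the same in all four members: `N#C[C:3]#[N+:9][O-:7]`. Its cyano group stands on C3 and stays there. The other molecule changes. I write the four down: `C[CH:2]=[S:4]` for methyl, `[S:4]=[CH:2]c1ncco1` for oxazol-2-yl, `CC[CH:2]=[S:4]` for ethyl, `COC[CH:2]=[S:4]` for methoxymethyl. The group that varies stands on C2. So it sits directly on a reacting atom, the carbon that takes the new bond to O7.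

I sort the groups as drawn. Methyl, ethyl and methoxymethyl join C2 through a saturated carbon. Methyl and ethyl hold carbon and hydrogen alone. Methoxymethyl has an oxygen one carbon away from C2. Oxazol-2-yl stands apart as drawn: it joins C2 through a ring carbon, and that carbon lies between the oxygen and the nitrogen of a five-membered ring.

So I have three open questions. How high is the climb from the separate molecules? Does it change with the group on C2? Which other quantity changes from member to member along with it?

I start with the climb. What follows is electronic energy at ωB97M-V/def2-TZVP on geometries from B3LYP-D3(BJ)/def2-SVP in the gas phase, with each barrier counted from the separated molecules, wherever nothing else is named. I line up the four members, in rising order of the barrier in electronic energy above the separated molecules at ωB97M-V/def2-TZVP//B3LYP-D3(BJ)/def2-SVP in the gas phase: the ethyl member, 5.7 kcal/mol, and the methyl member, 5.8 kcal/mol, and the methoxymethyl member, 5.9 kcal/mol, and the oxazol-2-yl member, 6.4 kcal/mol, about the same. The whole series spans a range of 0.7 kcal/mol between the lowest and the highest value of the barrier in electronic energy above the separated molecules at ωB97M-V/def2-TZVP//B3LYP-D3(BJ)/def2-SVP in the gas phase in the series.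

Next I take the energy of the overall change, one member at a time. I begin with a reaction energy for the methyl member of -49.2 kcal/mol in electronic energy between the separate, relaxed molecules of the two sides at ωB97M-V/def2-TZVP//B3LYP-D3(BJ)/def2-SVP in the gas phase. Beside it I put a reaction energy for the oxazol-2-yl member of -44.3 kcal/mol in electronic energy between the separate, relaxed molecules of the two sides at ωB97M-V/def2-TZVP//B3LYP-D3(BJ)/def2-SVP in the gas phase. Then comes a reaction energy for the ethyl member of -49.9 kcal/mol in electronic energy between the separate, relaxed molecules of the two sides at ωB97M-V/def2-TZVP//B3LYP-D3(BJ)/def2-SVP in the gas phase. I add a reaction energy for the methoxymethyl member of -50.5 kcal/mol in electronic energy between the separate, relaxed molecules of the two sides at ωB97M-V/def2-TZVP//B3LYP-D3(BJ)/def2-SVP in the gas phase.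

Now I go to the saddle point itself. I need one convention from here on: by bond order is meant the Wiberg bond order in the IAO basis, by charge the IAO charge, at B3LYP-D3(BJ)/def2-SVP. Where on the path does the saddle point stand? The transition state is early in all four members. How far have the two forming bonds come? On average the two forming bonds stand at 23% of their change in bond order at the transition state of the methyl member, and on average the two forming bonds stand at 23% of their change in bond order at the transition state of the oxazol-2-yl member. For the other two, on average the two forming bonds stand at 22% of their change in bond order at the transition state of the ethyl member, and on average the two forming bonds stand at 23% of their change in bond order at the transition state of the methoxymethyl member.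

That is a mean over two bonds. I want one bond on its own. I pick the new bond to sulfur and ask for its distance. The calculation has it in rising order of the length of C3-S4 at the transition state: the oxazol-2-yl member, 2.36 Å; the ethyl member, 2.45 Å, and the methoxymethyl member, 2.45 Å, and the methyl member, 2.45 Å, about the same.

How evenly do the two bonds change? In rising order of the synchronicity at the transition state: the oxazol-2-yl member, 0.67; the ethyl member, 0.87, and the methyl member, 0.88, and the methoxymethyl member, 0.89, about the same. I stay with the member that carries the ring on C2. There, C3-S4 is further along than O7-C2 at the transition state of the oxazol-2-yl member.

Last I turn to charges, atom by atom, with the members side by side. Sulfur comes next, in rising order of the charge on S4 at the transition state: the ethyl member, -0.01 e, and the methoxymethyl member, -0.01 e, and the methyl member, -0.01 e, about the same; the oxazol-2-yl member, 0.07 e. The carbon that receives it is C3, and I compare two members there: I read a charge of -0.01 e on C3 at the transition state of the methyl member and a charge of 0.00 e on C3 at the transition state of the methoxymethyl member. O7 is the atom that closes the ring on the other side. There I read a charge of -0.26 e on O7 at the transition state of the methyl member and a charge of -0.27 e on O7 at the transition state of the oxazol-2-yl member. That leaves C2, the atom that carries the varied group. The optimised structures give a charge of -0.15 e on C2 at the transition state of the methyl member and a charge of -0.16 e on C2 at the transition state of the ethyl member. For the remaining two I write a charge of -0.18 e on C2 at the transition state of the methoxymethyl member and a charge of -0.23 e on C2 at the transition state of the oxazol-2-yl member.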